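I start with what the forecaster could see: two drawn molecules, the list of bonds that change, the method and the medium. It saw no number from the calculation. I want to walk the same road and then check each stop.

The whole change is `F/[CH:8]=[CH:7]/[CH:9]=[CH2:5].COC(=O)[C:2](CO)=[CH2:6]>>COC(=O)[C@:2]1(CO)[CH2:5][CH:9]=[CH:7][C@H:8](F)[CH2:6]1`. Partner A is `[CH2:5]=[CH:9]/[CH:7]=[CH:8]/F`, which bears C5, C7, C8 and C9, and partner B is `[CH2:6]=[C:2](CO)C(=O)OC`, which bears C2 and C6. I read the drawing. C8 carries the fluorine. C5 is a plain methylene end. C2 carries the ester group and the hydroxymethyl group. C6 is the other methylene end. Two new bonds form, C5-C2 and C8-C6. The product is a six-membered ring.

Now the reasoning toward the two lengths. The forecaster reasoned that the ester group polarises the double bond of the second molecule and makes C6 its reactive end. It reasoned that the fluorine makes C8 the richer end of the four-carbon chain, which is probably mistaken, as the richer end should be the far one, C5. The forecaster concluded from its premise that C6 and C8 pair naturally, so the bond between them should be the tighter one at the saddle point. The other new bond joins the fully substituted C2 to the plain C5, and the forecaster expected it to be the longer contact.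

Then the height. The forecaster argued that a doubly substituted carbon on one partner would cost something. It reasoned that bringing two molecules into one would add an entropy penalty to the free energy. It expected a fairly high barrier for these reasons.

Then the position. The forecaster pictured both new bonds as still long and the four-carbon unit as little changed toward the ring, so it expected an early saddle point.

That is the forecast. I turn to the optimised saddle point, where the reacting atoms form a ring of six atoms, the approach is endo and the ester carbonyl group is s-cis to the reacting C2-C6 double bond. I take the bond at the substituted carbon. The geometry has a C5-C2 distance of 2.47 Å at the transition state. On this contact, the forecast of 2.45 Å for C5-C2 came out 0.02 Å too short, which counts as a hit. I move to the fluorine end and find a C8-C6 distance of 2.09 Å. The forecast of 2.10 Å for C8-C6 came out 0.01 Å too long, which counts as a hit.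

Lengths are settled. How far has the bonding come? A convention is needed: by bond order is meant the Wiberg bond order in the IAO basis, by charge the IAO charge, at B3LYP-D3(BJ)/def2-SVP. With that fixed, C5-C2 has covered 26% of the way to its product bond order at the transition state, and C8-C6 has covered 43% of the way to its product bond order. In the calculation, the two forming bonds have made 34% of their change in bond order on average. As for where the saddle point lies on the path, the blind forecast that the transition state would be early holds: the transition state is early.

The energy is what remains. The convention again: barriers are counted from the separated molecules; unless something else is named they are given in free energy (harmonic, 1 M), in the gas phase, at ωB97M-V/def2-TZVP//B3LYP-D3(BJ)/def2-SVP. I look at the price of bending each partner. I find an electronic distortion energy of partner A of 18.7 kcal/mol at B3LYP-D3(BJ)/def2-SVP in the gas phase. Beside it stands an electronic distortion energy of partner B of 11.2 kcal/mol at B3LYP-D3(BJ)/def2-SVP in the gas phase. Against these the calculation sets an electronic interaction energy of -19.9 kcal/mol between the two distorted partners at the transition state at B3LYP-D3(BJ)/def2-SVP in the gas phase. The climb itself comes out as a 31.7 kcal/mol barrier in free energy (harmonic, 1 M) above the separated molecules at ωB97M-V/def2-TZVP//B3LYP-D3(BJ)/def2-SVP in the gas phase. For the height, the blind forecast of 29.0 kcal/mol for the barrier in free energy (harmonic, 1 M) above the separated molecules at ωB97M-V/def2-TZVP//B3LYP-D3(BJ)/def2-SVP in the gas phase came out 2.7 kcal/mol too low.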